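`C[C:3]#[N+:2][CH2-:1].CS/[CH:9]=[CH:6]/C`

We begin at the board with what sits on the reacting atoms. C3 carries a methyl group, and N2 stands next to it with the formal plus charge. C1 is a methylene end, bonded to N2, with the formal minus charge. In the other molecule, C9 carries a methylthio group, C6 carries a methyl group, and the two share a double bond.

We write the step out as drawn: `C[C:3]#[N+:2][CH2-:1].CS/[CH:9]=[CH:6]/C>>CS[C@H:9]1[C:3](C)=[N:2][CH2:1][C@@H:6]1C`.

As drawn, from left to right, this step is a 1,3-dipolar cycloaddition of a nitrile ylide to an alkene.

Two bonds form, C3-C9 and C1-C6, and C9-C6 drops to a single bond. The product carries a five-membered ring with one nitrogen in it. That nitrogen has a double bond to the ring carbon bearing the methyl group.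

Now let us follow the reasoning of a forecaster who had only the structures. The forecaster reasoned that C1 should be strongly nucleophilic. The forecaster argued that the sulfur on C9 should push electron density onto C6 and leave C9 with a partial positive charge. The forecaster judged the alkene to be electron-rich and the pairing to be electronically mismatched. The forecaster therefore expected a barrier above what an electron-poor alkene would give.

For the whole step, the forecaster pictured the ylide as a charge-separated species of high energy. The forecaster argued that two new carbon-carbon single bonds and a carbon-nitrogen double bond should release more energy than the one alkene pi bond consumed, but mistook that double bond for a gain: N2-C3 drops from triple to double, so it loses a pi bond too. The forecaster expected a downhill reaction.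

So how high is the climb? From here on, unless something else is named, barriers are counted from the separated molecules and given in electronic energy, in the gas phase, at ωB97M-V/def2-TZVP//B3LYP-D3(BJ)/def2-SVP. For the saddle point, the calculation finds a 9.1 kcal/mol barrier in electronic energy above the separated molecules at ωB97M-V/def2-TZVP//B3LYP-D3(BJ)/def2-SVP in the gas phase. The blind forecast of 15.0 kcal/mol for the barrier in electronic energy above the separated molecules at ωB97M-V/def2-TZVP//B3LYP-D3(BJ)/def2-SVP in the gas phase turned out 5.9 kcal/mol too high.

Next we keep the geometries and vary the method. One set of structures, the saddle point and the minima on both sides as optimised at B3LYP-D3(BJ)/def2-SVP, gives a barrier in electronic energy above the separated molecules in the gas phase of 5.8 kcal/mol at B3LYP-D3(BJ)/def2-SVP, 8.1 kcal/mol at B3LYP-D3(BJ)/def2-TZVP, 6.7 kcal/mol at M06-2X/6-31G(d), 8.3 kcal/mol at ωB97X-D/def2-SVP and 9.1 kcal/mol at ωB97M-V/def2-TZVP. We can take these one pair at a time. With the same functional, in electronic energy in the gas phase, the change from B3LYP-D3(BJ)/def2-SVP to B3LYP-D3(BJ)/def2-TZVP//B3LYP-D3(BJ)/def2-SVP raises the barrier, counted from the separated molecules, by 2.3 kcal/mol. Turning to the second method on our list, in electronic energy in the gas phase, the change from B3LYP-D3(BJ)/def2-SVP to M06-2X/6-31G(d)//B3LYP-D3(BJ)/def2-SVP moves the barrier, counted from the separated molecules, by 0.9 kcal/mol: the two values count as about the same. The third pair goes on the board beside it: in electronic energy in the gas phase, the change from B3LYP-D3(BJ)/def2-SVP to ωB97X-D/def2-SVP//B3LYP-D3(BJ)/def2-SVP raises the barrier, counted from the separated molecules, by 2.5 kcal/mol.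

Last we turn to the medium. We start with the polar solvent: going from the gas phase to a conductor-like polarizable continuum model of acetonitrile at B3LYP-D3(BJ)/def2-SVP, in electronic energy, raises the barrier, counted from the separated molecules, by 2.0 kcal/mol. Its second model comes next: going from the gas phase to the SMD (solvation model based on density) continuum model of acetonitrile at B3LYP-D3(BJ)/def2-SVP, in electronic energy, raises the barrier, counted from the separated molecules, by 2.4 kcal/mol. Then we write down toluene: going from the gas phase to a conductor-like polarizable continuum model of toluene at B3LYP-D3(BJ)/def2-SVP, in electronic energy, raises the barrier, counted from the separated molecules, by 1.1 kcal/mol. The second model of toluene completes the column: going from the gas phase to the SMD (solvation model based on density) continuum model of toluene at B3LYP-D3(BJ)/def2-SVP, in electronic energy, raises the barrier, counted from the separated molecules, by 1.7 kcal/mol.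

Where does the step lead? The path ends with a reaction energy of -65.1 kcal/mol in electronic energy between the minima at the two ends of the path at B3LYP-D3(BJ)/def2-SVP in the gas phase. Our home level gives a reaction energy of -73.8 kcal/mol in electronic energy between the minima at the two ends of the path at ωB97M-V/def2-TZVP//B3LYP-D3(BJ)/def2-SVP in the gas phase. The separated molecules show a reaction energy of -77.3 kcal/mol in electronic energy between the separate, relaxed molecules of the two sides at ωB97M-V/def2-TZVP//B3LYP-D3(BJ)/def2-SVP in the gas phase. The blind forecast of -52.0 kcal/mol for the reaction energy in electronic energy between the separate, relaxed molecules of the two sides at ωB97M-V/def2-TZVP//B3LYP-D3(BJ)/def2-SVP in the gas phase turned out 25.3 kcal/mol too high.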